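`COC(=O)[C:2](C(=O)OC)([CH3:9])[O:4][C:3](SC)=[S:8]`

Which bonds have to be made and broken between H9, S8, C9, C2, O4 and C3? You read that off the reaction as drawn: `COC(=O)[C:2](C(=O)OC)([CH3:9])[O:4][C:3](SC)=[S:8]>>COC(=O)[C:2](C(=O)OC)=[CH2:9].CS[C:3](=[O:4])[SH:8]`. The step drawn here, read from left to right, is a Chugaev elimination.

Take the left side, `COC(=O)[C:2]([CH3:9])([O:4][C:3](=[S:8])SC)C(=O)OC`, atom by atom. What is C2? It is a carbon with four single bonds and no hydrogen on it: its partners are two methyl ester groups, the methyl carbon C9 and the oxygen O4. O4 is joined to C3, and C3 carries a methylthio group and a double bond to the sulfur S8. And H9? It is one of the three hydrogens of the methyl group at C9.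

Now the right side, where you find two molecules. One is `[CH2:9]=[C:2](C(=O)OC)C(=O)OC`: C2 bears both ester groups and is double-bonded to C9, a methylene end. The other is `CS[C:3](=[O:4])[SH:8]`: C3 bears the methylthio group, O4 is double-bonded to C3, and S8 carries the former H9.

Count the changes with me. One bond forms, H9-S8. Two bonds break, H9-C9 and C2-O4. Three others only change their order: C9-C2 rises to a double bond, O4-C3 rises to a double bond, and C3-S8 drops to a single bond.

Where does H9 travel? It passes from carbon to sulfur, from C9 to S8, and you can trace the chain that links these two atoms in the reactant: C9, C2, O4, C3, S8. What does that give you at the saddle point? There the reacting atoms form a ring of six atoms: H9, S8, C3, O4, C2 and C9.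

What do the reacting atoms bear beyond that ring? C2 bears the two ester groups, C3 bears the methylthio group, and C9 bears two further hydrogens. O4 and S8 bear nothing else. You see no formal charge on any of the three molecules.

So one molecule goes in and two come out. How high is the climb, and how far have the forming and breaking bonds come at the saddle point?

At B3LYP-D3(BJ)/def2-SVP in the gas phase: electronic energies, counted from the minimum at the reactant end of the path; a bond's progress is the share made of its change in Wiberg bond order between the path's two ends. The step has a barrier of 35.5 kcal/mol and a reaction energy of 0.0 kcal/mol. The saddle point has H9-S8 at 1.88 Å (bond order 0.25), H9-C9 at 1.20 Å (bond order 0.66) and C2-O4 at 2.03 Å (bond order 0.33). At the saddle point the three forming and breaking bonds have come 40% of their way on the mean; its class, 42 steps computed alike, has a median of 45%, with eight of ten from 40% to 50%: this step lies at the lower edge of that span. Halved at the median of their reaction energies, +2.6 kcal/mol, these steps show a median of 41% at the saddle points of the half with the lower reaction energies and of 48% in the other half: in this class the bonds have come less far at the saddle points of the steps with the lower reaction energies; this step is of the half with the lower reaction energies. From class to class: of the 87 classes computed alike, the third whose median reaction energies are the most downhill (-107.9 kcal/mol to -31.5 kcal/mol) has its classes' saddle points at a median of 27%, the middle third 39%, the third at the uphill end (-9.5 kcal/mol to +39.7 kcal/mol) 51%; this step's class, at +2.6 kcal/mol, is of the last third; for related steps textbooks know this direction, the more downhill the earlier the saddle point, as the Hammond postulate. On the same geometries the more reliable ωB97M-V/def2-TZVP gives this step a barrier of 44.0 kcal/mol.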